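Start at the reactant end of the path, with the two partners as drawn and every bond still where the drawing puts it. The full change is `Cl[C:13]1=[CH:4][CH:3]=[CH:6][CH2:5][CH2:11]1.Cl[C:12]#[CH:9]>>Cl[c:13]1[cH:4][cH:3][cH:6][cH:5][cH:11]1.Cl[CH:12]=[CH2:9]`. The step drawn here, read from left to right, is a transfer of two hydrogens from a cyclohexadiene to an alkyne, drawn as one step.

Take the left side atom by atom. The ring has six carbons. C13 carries the chlorine and is double-bonded to C4, C3 and C6 make the second ring double bond, and a single bond joins C4 to C3. That leaves C5 and C11, two neighbouring ring carbons with two hydrogens each, and one hydrogen on each will move: call them H5 on C5 and H11 on C11. The partner has two carbons, with chlorine on C12, a hydrogen on C9 and a triple bond joining them.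

Now the right side. H5 has gone over to C9 and H11 to C12, so each alkyne carbon picks up one hydrogen. H5-C9 and H11-C12 form. H5-C5 and C11-H11 break. Both chlorines stay on the carbons that carry them on the left. The ring comes out as chlorobenzene, with C5 and C11 keeping one hydrogen each, and the partner comes out as vinyl chloride, with C9 and C12 drawn joined by a double bond.

The drawing leaves open how high the path climbs, where its top lies, and how the four bonds keep time with one another. For the energies along the way, unless something else is named, barriers are counted from the complex of the two partners and given in electronic energy, in the gas phase, at B3LYP-D3(BJ)/def2-SVP. For the bonds, by bond order is meant the Wiberg bond order in the IAO basis.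

Watch the distances from H5 to C5 and C9, and from H11 to C11 and C12. 3% into the stretch of the path in which the bonds change, the electronic energy at B3LYP-D3(BJ)/def2-SVP in the gas phase stands at 13.8 kcal/mol above the complex of the two partners; H5-C9 is 1.90 Å long (bond order 0.05), H11-C12 is 1.98 Å long (0.04), H5-C5 is 1.10 Å long (0.88), C11-H11 is 1.10 Å long (0.89).

How high is the top of the path? The climb comes out as a barrier of 25.9 kcal/mol above the complex of the two partners, in electronic energy at B3LYP-D3(BJ)/def2-SVP in the gas phase. Beside it stands a barrier of 35.7 kcal/mol above the complex of the two partners, in electronic energy at ωB97M-V/def2-TZVP//B3LYP-D3(BJ)/def2-SVP in the gas phase.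

Where does that top lie along the stretch? The transition state is reached at 45% of the stretch of the path in which the bonds change.

How far have H5-C5, C11-H11, H5-C9 and H11-C12 moved there, as a group? At the transition state the four forming and breaking bonds stand, on average, at 32% of their change in bond order; under 40% counts as early and over 60% as late, so it is early; the per cent of the stretch measures something else, the place on the way.

And for each hydrogen, which of its two bonds has gone further at the transition state? H5-C5 and H5-C9 are about equally far along at the transition state, and C11-H11 and H11-C12 are about equally far along at the transition state.

Do H5-C9 and H11-C12 change one after the other or as a pair, and what of H5-C5 and C11-H11? Along the path H5-C9 and H11-C12 change together, and along the path H5-C5 and C11-H11 change together. The path has a single stage.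

Look again at H5 and H11, with C9 and C12 in view as well as C5 and C11. 74% into the stretch of the path in which the bonds change, the electronic energy at B3LYP-D3(BJ)/def2-SVP in the gas phase stands at 12.8 kcal/mol below the complex of the two partners; H5-C9 is 1.10 Å long (bond order 0.83), H11-C12 is 1.10 Å long (0.82), H5-C5 is 1.71 Å long (0.10), C11-H11 is 1.65 Å long (0.12). From the point at 74% of that stretch the energy has 47.6 kcal/mol yet to fall to the minimum at the product end of the path. The calculation gives a -60.4 kcal/mol reaction energy between the minima at the two ends of the path, in electronic energy at B3LYP-D3(BJ)/def2-SVP in the gas phase.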